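Start with the groups on the ring, as drawn: `C[N:3]1[CH2:6][CH:8]=[C:4](C(=O)C(F)(F)F)[CH2:5]1>>C[n:3]1[cH:6][cH:8][c:4](C(=O)C(F)(F)F)[cH:5]1.[H][H]`. A methyl group stands on N3, and a trifluoroacetyl group stands on C4. The step drawn here, read from left to right, is a loss of dihydrogen from a five-membered ring (a 1,4-elimination across the ring).

What do you have on the left? One neutral molecule, with a ring of one nitrogen and four carbons. N3 is bonded to two ring carbons, C5 and C6, and these are the two methylene carbons of the ring. Each bears two hydrogens, and one of each pair is named here for its carbon: H5 on C5 and H6 on C6. Which neighbours do they have beyond the nitrogen? C5 is bonded to C4, and C6 is bonded to C8. C8 and C4 share the ring's one carbon-carbon double bond, C8-C4. C8 bears one hydrogen. C4 bears none, and its substituent is a carbonyl carbon bonded on one side to the ring and on the other to a trifluoromethyl group.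

Which bonds change? Two bonds break, H6-C6 and C5-H5, and one forms, H6-H5. The two named hydrogens, one from each methylene carbon, end up bonded to each other as a molecule of dihydrogen. Within the ring, C8-C4 drops to a single bond, while C6-C8 and C4-C5 each rise to a double bond. What does the ring on the right bear? C5 and C6 now hold one hydrogen each, N3 still holds its methyl group, and C4 still holds the trifluoroacetyl group.

Both barriers count from the reactant at its lowest located minimum, at B3LYP-D3(BJ)/def2-SVP in the gas phase, with geometries and harmonic frequencies of that level; in this class one molecule passes through the saddle point. Added here is the change in zero-point energy, the energy that a molecule's vibrations keep even at absolute zero. This reaction's barrier: 44.5 kcal/mol in electronic energy, 39.9 kcal/mol with zero-point energy; the correction is -4.6 kcal/mol. 159 reactions counted for the class: a median correction of -4.6 kcal/mol, four in five between -5.1 kcal/mol and -4.5 kcal/mol. Taking 4.6 kcal/mol off the electronic barrier of each of these reactions gave the one with zero-point energy to within 0.5 kcal/mol in at least four cases in five: the margin to keep. Here: 44.5 kcal/mol less 4.6 kcal/mol leaves 39.9 kcal/mol, against 39.9 kcal/mol computed: 0.0 kcal/mol apart, inside the margin.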